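How does the silicon get from one end of this allyl chain to the other, and what does the trip cost?

Start with the bonds that have to be made and broken: in `CC(C)C[SiH2:2][CH2:3]/[CH:8]=[CH:5]/C>>CC(C)C[SiH2:2][C@H:5](C)[CH:8]=[CH2:3]`, Si2-C5 forms and Si2-C3 breaks. Let us read that drawing slowly, atom by atom. On the left, Si2 carries two hydrogens, an isobutyl group and C3. C3 is a methylene joined to C8, C8 is doubly bonded to C5, and C5 bears a methyl group. On the right, Si2 still carries its two hydrogens and its isobutyl group, but its partner in the chain is now C5. The three chain carbons stay linked as C3, C8, C5 on both sides, and each keeps its hydrogens: C3 has two, C8 has one, C5 has one. The double bond has to shift as well: C3-C8 rises to a double bond and C8-C5 drops to a single bond. That leaves C3 as a methylene end and C5 as a carbon with four different neighbours: Si2, the methyl group, C8 and a hydrogen. The step drawn here, read from left to right, is a 1,3-silyl shift of an allylsilane.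

So your question comes down to one silicon atom and the two ends of a three-carbon chain. We need to agree on what the numbers mean. What follows is electronic energy at B3LYP-D3(BJ)/def2-SVP in the gas phase wherever nothing else is named, with each barrier counted from the minimum at the reactant end of the path. The bond orders are of Wiberg's kind, in the IAO basis.

Now we can walk along the path from the reactant end. Keep your eye on Si2-C5 and Si2-C3: 24% into the stretch of the path in which the bonds change, the electronic energy at B3LYP-D3(BJ)/def2-SVP in the gas phase stands at 40.0 kcal/mol above the minimum at the reactant end of the path; Si2-C5 is 2.58 Å long (bond order 0.07), Si2-C3 is 2.04 Å long (0.63).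

Where does the transition state lie? The transition state lies at 51% of the stretch of the path in which the bonds change.

And how high does it stand? The climb comes out as a barrier in electronic energy above the minimum at the reactant end of the path at B3LYP-D3(BJ)/def2-SVP in the gas phase that comes to 50.7 kcal/mol. Beside it stands a barrier in electronic energy above the minimum at the reactant end of the path at ωB97M-V/def2-TZVP//B3LYP-D3(BJ)/def2-SVP in the gas phase that comes to 48.6 kcal/mol.

Counted by bond order, how far have Si2-C5 and Si2-C3 come at the transition state? The two forming and breaking bonds have made 51% of their change in bond order at the transition state, on average: by that measure (under 40% early, over 60% late) it is central; where it lies on the way, in per cent of the stretch, is another measure. Along the path the bonds change in one stage.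

On the other side of the transition state, look again at Si2-C5 and Si2-C3: 98% into the stretch of the path in which the bonds change, the electronic energy at B3LYP-D3(BJ)/def2-SVP in the gas phase stands at 24.0 kcal/mol above the minimum at the reactant end of the path; Si2-C5 is 1.97 Å long (bond order 0.80), Si2-C3 is 2.83 Å long (0.05). The point at 98% of that stretch is not the path's end: its energy stands 20.6 kcal/mol above the minimum at the product end of the path. The step as a whole carries a 3.4 kcal/mol reaction energy in electronic energy between the minima at the two ends of the path at B3LYP-D3(BJ)/def2-SVP in the gas phase.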